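`CC[C:2]([CH:6]=[CH2:4])=[CH2:1].O=C1NC(=O)[CH:5]=[CH:9]1`

Look at the ring of atoms in which the bonds change: C1, C2, C6, C4, C9 and C5, a ring of six reacting atoms at the saddle point, in the endo arrangement. You can trace it from the drawn structures. The diene `CC[C:2]([CH:6]=[CH2:4])=[CH2:1]` carries an ethyl group on C2. Its partner `O=C1NC(=O)[CH:5]=[CH:9]1` is a five-membered imide ring with a double bond between C5 and C9.

What has to happen to reach `CC[C:2]1=[CH:6][CH2:4][C@@H:9]2C(=O)NC(=O)[C@@H:5]2[CH2:1]1`? Two bonds form, C4-C9 and C1-C5. The bonds C4-C6, C2-C1 and C9-C5 each drop to a single bond, and C6-C2 rises to a double bond. You now have a new six-membered carbon ring fused to the imide ring, with the ethyl group still on C2.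

That much anyone can read from the drawings. An energy is another matter, and a convention comes before it: unless something else is named, an energy here is an electronic energy at B3LYP-D3(BJ)/def2-SVP in the gas phase, and a barrier is counted from the separated molecules. The saddle point and the minima on both sides were optimised at that level, and every other level named below is a single point on those structures.

How high is the climb at the geometry's own level? The calculation finds a barrier of 4.1 kcal/mol in electronic energy above the separated molecules at B3LYP-D3(BJ)/def2-SVP in the gas phase. And the other side of the step? There you get a reaction energy in electronic energy between the separate, relaxed molecules of the two sides at B3LYP-D3(BJ)/def2-SVP in the gas phase that comes to -51.7 kcal/mol.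

Now the open question for you: what does the same saddle point cost at another level? Keep the name of the method and change the basis set. The result is a barrier of 8.0 kcal/mol in electronic energy above the separated molecules at B3LYP-D3(BJ)/def2-TZVP//B3LYP-D3(BJ)/def2-SVP in the gas phase. As for the shift, going from B3LYP-D3(BJ)/def2-SVP to B3LYP-D3(BJ)/def2-TZVP//B3LYP-D3(BJ)/def2-SVP, in electronic energy in the gas phase, raises the barrier, counted from the separated molecules, by 3.9 kcal/mol. The product side comes with a reaction energy in electronic energy between the separate, relaxed molecules of the two sides at B3LYP-D3(BJ)/def2-TZVP//B3LYP-D3(BJ)/def2-SVP in the gas phase that comes to -43.5 kcal/mol.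

Which level comes next? Take a different method with its own basis set, and you have a barrier of 6.9 kcal/mol in electronic energy above the separated molecules at M06-2X/6-31G(d)//B3LYP-D3(BJ)/def2-SVP in the gas phase. Against the geometry's own level, going from B3LYP-D3(BJ)/def2-SVP to M06-2X/6-31G(d)//B3LYP-D3(BJ)/def2-SVP, in electronic energy in the gas phase, raises the barrier, counted from the separated molecules, by 2.8 kcal/mol. For the whole step this level yields a reaction energy in electronic energy between the separate, relaxed molecules of the two sides at M06-2X/6-31G(d)//B3LYP-D3(BJ)/def2-SVP in the gas phase that comes to -55.9 kcal/mol.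

One level remains. It returns a barrier of 8.4 kcal/mol in electronic energy above the separated molecules at ωB97X-D/def2-SVP//B3LYP-D3(BJ)/def2-SVP in the gas phase, and beside it stands a reaction energy in electronic energy between the separate, relaxed molecules of the two sides at ωB97X-D/def2-SVP//B3LYP-D3(BJ)/def2-SVP in the gas phase that comes to -59.8 kcal/mol. For the shift, going from B3LYP-D3(BJ)/def2-SVP to ωB97X-D/def2-SVP//B3LYP-D3(BJ)/def2-SVP, in electronic energy in the gas phase, raises the barrier, counted from the separated molecules, by 4.4 kcal/mol.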